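`C[C:4]#[N+:6][O-:7].FC(F)(F)[N:8]=[CH2:3]>>C[C:4]1=[N:6][O:7][CH2:3][N:8]1C(F)(F)F`

`C[C:4]#[N+:6][O-:7].N#CC[N:8]=[CH2:3]>>C[C:4]1=[N:6][O:7][CH2:3][N:8]1CC#N`

The pair shown is made of two reactions of a single class: each time, from left to right as drawn, a 1,3-dipolar cycloaddition of a nitrile oxide to an imine.

The single change between the two reactions is the group on N8: a trifluoromethyl group in the trifluoromethyl member, a cyanomethyl group in the cyanomethyl member. The left-hand side of each reaction holds two separate molecules. One is the nitrile oxide, identical in both members, with C4 triply bonded to N6 and N6 bonded to O7; N6 bears a formal positive charge and O7 a formal negative charge. The other is the imine, in which N8 is doubly bonded to the methylene carbon C3. The right-hand side of each reaction holds one molecule, built around a five-membered ring of C4, N6, O7, C3 and N8. This side has two bonds that the left-hand side lacks, C4-N8 and O7-C3. No bond is gone entirely: C4-N6 drops from a triple to a double bond, N8-C3 drops to a single bond, and the formal charges on N6 and O7 are gone. The changed group stands directly on N8 on both sides, and N8 is an atom whose bonds change. The group's attached carbon bears three fluorine atoms in the trifluoromethyl member, and two hydrogen atoms and a cyano group in the cyanomethyl member.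

For both members the reaction energy is taken between the separate, relaxed molecules of the two sides, right-hand side less left-hand side; lower means more negative or less positive, and a lower member is named only where the two differ by more than 1.0 kcal/mol; neither the kind of energy nor the level changes: each number is an electronic reaction energy at B3LYP-D3(BJ)/def2-SVP; reactants and products keep their gas-phase structures, and the solvent model is applied to these in a single-point calculation. Taken in the gas phase, the reaction energy is -40.9 kcal/mol in the trifluoromethyl member's case and -41.2 kcal/mol in the cyanomethyl member's; the two differ by 0.3 kcal/mol: too close to call. The reaction energies in a conductor-like polarizable continuum model of acetonitrile are -37.9 kcal/mol (the trifluoromethyl member) and -40.5 kcal/mol (the cyanomethyl member); the two differ by 2.6 kcal/mol, with the cyanomethyl member the lower. On paper, the cyanomethyl member's reaction forwards and the trifluoromethyl member's backwards add up to an exchange, whose energy is the cyanomethyl member's reaction energy less the trifluoromethyl member's. Between the gas phase and the conductor-like model of acetonitrile the shifts in reaction energy are +3.0 kcal/mol for the trifluoromethyl member, +0.7 kcal/mol for the cyanomethyl member: the difference goes from -0.3 kcal/mol to -2.6 kcal/mol, a change of 2.3 kcal/mol. Within the class (79 counted pairs from 66 reactions), the median shift of a reaction energy is 0.7 kcal/mol in size, the median change of a difference 0.8 kcal/mol; eight in ten differences change by 1.4 kcal/mol or less; a lower member can be named in the gas phase in 66 pairs: in the conductor-like model of acetonitrile the same member is lower in 65, the other in none, and the call is too close in 1; this pair is one of the pairs counted for the class. In the case of one more pair from this class, take the difference as it stands in the gas phase and use that value in the conductor-like model of acetonitrile: eight pairs out of ten stay within 1.4 kcal/mol; the lower member stays the lower in 65 of 66 pairs that can be ranked; here the difference is no steadier than a single reaction energy, whose median shift is 0.7 kcal/mol against 0.8 kcal/mol; whether the continuum model is right in itself, these counts do not say. For this pair the rule is off by 2.3 kcal/mol, a miss outside the 1.4 kcal/mol that covers eight pairs in ten; and a ranking is possible in the conductor-like model of acetonitrile (the cyanomethyl member lower) but not in the gas phase.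

How often such an estimate holds was counted on some computed cases of the class; for further cases it may hold less often.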